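`C=CC[N+:8](=[CH2:6])[O-:4].C1CC1[CH:1]=[CH2:3]>>C=CC[N:8]1[CH2:6][CH2:3][C@H:1](C2CC2)[O:4]1`

`C=CC[N+:8](=[CH2:6])[O-:4].C[Se][CH:1]=[CH2:3]>>C=CC[N:8]1[CH2:6][CH2:3][C@H:1]([Se]C)[O:4]1`

One class holds both reactions shown: taken from left to right as drawn, either one is a 1,3-dipolar cycloaddition of a nitrone to an alkene.

The single change between the two structures is the group on C1: a cyclopropyl group in the cyclopropyl member, a methylseleno group in the methylseleno member. On the left-hand side of each reaction stand two separate molecules. One is the same in both members: a nitrone in which N8 bears an allyl group and a positive formal charge, is double-bonded to the methylene carbon C6, and is singly bonded to O4, which bears a negative formal charge. The other is a terminal alkene with the double bond C3-C1, where C3 is the methylene end and C1 bears the varied group. On the right-hand side stands one neutral molecule with a ring of five atoms: N8, C6, C3, C1 and O4. The bonds C6-C3 and O4-C1 are new on this side. C6-N8 drops to a single bond, C3-C1 drops to a single bond, and the formal charges on N8 and O4 are gone. In the cyclopropyl member, a carbon of the three-membered ring is attached to C1; in the methylseleno member, selenium is attached to C1 and carries the methyl group. On the left-hand side the group stands on the alkene carbon C1, an atom whose bonds change; on the right-hand side it stands on that same atom, now a ring carbon bonded to O4 and C3.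

The same structures, those optimised at B3LYP-D3(BJ)/def2-SVP, are used at both levels; either member's reaction energy is a difference between the separate, relaxed molecules of the two sides: right-hand side less left-hand side; a difference of 1.0 kcal/mol or less is too close to call; above that, the lower reaction energy is the more negative or less positive one; only the level changes; the reaction energies stay electronic and in the gas phase. At B3LYP-D3(BJ)/def2-SVP the reaction energy of the cyclopropyl member is -32.2 kcal/mol and that of the methylseleno member -33.3 kcal/mol, so that the methylseleno member lies 1.1 kcal/mol lower. At ωB97M-V/def2-TZVP, -36.3 kcal/mol is computed as the reaction energy of the cyclopropyl member, -36.5 kcal/mol as that of the methylseleno member; with a difference of 0.2 kcal/mol no lower member is named. Run the methylseleno member's reaction forwards and the cyclopropyl member's backwards, on paper: the energy of that exchange is the methylseleno member's reaction energy less the cyclopropyl member's. From B3LYP-D3(BJ)/def2-SVP to ωB97M-V/def2-TZVP, -4.1 kcal/mol is the shift of the cyclopropyl member's reaction energy and -3.2 kcal/mol that of the methylseleno member's; the difference between the two changes by 0.9 kcal/mol, from -1.1 kcal/mol to -0.2 kcal/mol. From 643 reactions of this class 534 pairs were formed and counted: a reaction energy shifts by 3.7 kcal/mol in the median, a difference by 0.8 kcal/mol (sizes only); eight in ten differences change by 1.6 kcal/mol at most; for the 385 pairs that can be ranked at B3LYP-D3(BJ)/def2-SVP, the ranking at ωB97M-V/def2-TZVP is the same in 341, reversed in 1 and too close to call in 43; this pair was itself counted for the class. If a further pair from the class is to be judged, take the difference as it stands at B3LYP-D3(BJ)/def2-SVP and use that value at ωB97M-V/def2-TZVP: eight pairs out of ten stay within 1.6 kcal/mol; in 341 of the 385 ranked pairs the lower member stays the same; a difference changes by 0.8 kcal/mol in the median, a reaction energy on its own shifts by 3.7 kcal/mol: at least twice as much; agreement between the two settings is counted; the accuracy of either level is a separate matter. This pair's own difference changes by 0.9 kcal/mol between the two settings, within the rule's 1.6 kcal/mol; the methylseleno member lies lower at B3LYP-D3(BJ)/def2-SVP, while at ωB97M-V/def2-TZVP no lower member can be named.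

How often such an estimate holds was counted on some computed cases of the class; for further cases it may hold less often.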